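The one bond that has to be made in `Fc1c(F)c(F)c([C:7](=[O:9])[N-:5][N+:2]#[C:1]c2ccccc2)c(F)c1F>>Fc1c(F)c(F)c(-[c:7]2[o:9][c:1](-c3ccccc3)[n:2][n:5]2)c(F)c1F` is C1-O9, and no bond has to be broken.

The step drawn here, read from left to right, is a ring closure of an N-acyl nitrile imine to a 1,3,4-oxadiazole.

In the reactant, the atoms O9, C7, N5, N2 and C1 make up an open chain. O9 is doubly bonded to C7, C7 is singly bonded to N5, N5 is singly bonded to N2, and N2 is triply bonded to C1. N5 carries the formal negative charge and N2 the formal positive charge, while the product as drawn carries no formal charge. C1 bears the phenyl group and C7 bears the ring with five fluorine atoms, and each group stays on its carbon. Neither of these two rings holds a bond that the drawing changes.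

The product holds a five-membered ring of one oxygen, two nitrogens and two carbons. In that ring O9 is bonded to both C1 and C7, and N2 and N5 are bonded to each other. Read from the drawing, C7-O9 drops to a single bond and N5-C7 rises to a double bond. C1-N2 is drawn triple on the left and stands inside the ring on the right.

The drawn structures leave three things open: the place of the transition state on the path, its height, and the extent of the bond change there. As for the terms used from here on, what follows is electronic energy at B3LYP-D3(BJ)/def2-SVP in the gas phase wherever nothing else is named, with each barrier counted from the minimum at the reactant end of the path. Likewise, bond orders are Wiberg bond orders in the IAO basis and charges are IAO charges.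

The path runs in one stage. The atoms to follow are C1 and O9, the two ends of the chain. Take this pair in the calculation: 2% into the stretch of the path in which the bonds change, the electronic energy at B3LYP-D3(BJ)/def2-SVP in the gas phase stands at 6.0 kcal/mol above the minimum at the reactant end of the path; C1-O9 is 2.55 Å long (bond order 0.10).

Where does the transition state lie? The transition state lies at 29% of the stretch of the path in which the bonds change.

How high is the barrier to it? The climb comes out as a barrier in electronic energy above the minimum at the reactant end of the path at B3LYP-D3(BJ)/def2-SVP in the gas phase that comes to 7.1 kcal/mol. Beside it stands a barrier in electronic energy above the minimum at the reactant end of the path at ωB97M-V/def2-TZVP//B3LYP-D3(BJ)/def2-SVP in the gas phase that comes to 5.7 kcal/mol.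

How far has the bond change come at the transition state? Judged by how far the bond change has come at the transition state, 16% (under 40% early, over 60% late), the transition state is early; the per cent of the stretch says where it lies on the way, which is another measure.

Back at the pair C1 and O9, 51% into the stretch of the path in which the bonds change, the electronic energy at B3LYP-D3(BJ)/def2-SVP in the gas phase stands at 5.3 kcal/mol above the minimum at the reactant end of the path; C1-O9 is 2.05 Å long (bond order 0.41).

The point at 51% of that stretch is not the path's end: its energy stands 36.9 kcal/mol above the minimum at the product end of the path. The step as a whole carries a reaction energy in electronic energy between the minima at the two ends of the path at B3LYP-D3(BJ)/def2-SVP in the gas phase that comes to -31.6 kcal/mol. With the geometries unchanged, a better level, ωB97M-V/def2-TZVP, gives this step a reaction energy of -39.2 kcal/mol.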